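A forecaster was handed the structures, the list of bonds that change, the level and the medium, and saw no number of the calculation. The reaction was this: `C=[N:4][CH:9]=C.C[C:8](C)=[CH:7]N>>C=[N:4][CH:7](N)[C:8](C)(C)[CH:9]=C`. Here partner A is `C=[CH:9][N:4]=C`, which bears N4 and C9, and partner B is `C[C:8](C)=[CH:7]N`, which bears C7 and C8. In partner A, N4 carries a methylene end through a double bond and is joined by a single bond to C9, and C9 carries a second methylene end through its own double bond. In partner B, C7 carries the amino group, C8 carries two methyl groups, and a double bond joins the two carbons. Two bonds form, C7-N4 and C8-C9. C9-N4 breaks, and C8-C7 drops to a single bond.

The forecaster pictured N4, C9, C8 and C7 as a ring of four atoms at the transition state. It reasoned that this four-centre insertion would have poor orbital overlap and would get no pericyclic relief. It also reasoned that the amino group on C7 would give the step polar character and would lower the barrier somewhat. The forecaster concluded that the barrier would be set by the cost of the four-centre geometry and moderated by the push-pull polarity. The forecaster reasoned that the two methyl groups on C8 would keep C8-C9 from getting short until late. The forecaster judged that a strong sigma bond breaking against forming bonds still partial would place the transition state midway along the path. The forecaster expected C9-N4 to be stretched at that point and C8-C9 to stand still longer than a normal single bond.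

Now to the optimised structure, starting with the new carbon-carbon bond. The path ends with a C8-C9 distance of 1.52 Å at the product end of the path, and the saddle point has a C8-C9 distance of 1.96 Å at the transition state. The forecast of 2.15 Å for C8-C9 is 0.19 Å longer than the calculated value.

Next comes the bond that breaks. The path begins with a C9-N4 distance of 1.40 Å at the reactant end of the path, and the saddle point has a C9-N4 distance of 1.48 Å at the transition state. The forecast of 1.95 Å for C9-N4 is 0.47 Å longer than the calculated value.

The other new bond stands at a C7-N4 distance of 1.56 Å on its way to a C7-N4 distance of 1.47 Å at the product end of the path. Set beside the breaking bond, C7-N4 at the transition state, 1.56 Å, is longer than C9-N4, 1.48 Å.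

How far has each bond come at the top of the climb? Here bond orders are Wiberg bond orders in the IAO basis and charges are IAO charges, at B3LYP-D3(BJ)/def2-SVP. The calculation finds C8-C9 with a bond order of 0.46 at the transition state, C7-N4 with a bond order of 0.80 and C9-N4 with a bond order of 0.90. Between the two carbons of partner B stands C8-C7 with a bond order of 1.00. C8-C9 has covered 46% of the way to its product bond order, and C7-N4 has covered 81% of the way to its product bond order. Of the bond that breaks, C9-N4 has covered 19% of the way to its product bond order. The three forming and breaking bonds have made 49% of their change in bond order on average, and the step runs with a synchronicity of 0.67 at the transition state. The blind forecast that the transition state would be central holds: this is a central transition state.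

As for the sequence, along the path C8-C9 lags behind C7-N4, and along the path C8-C9 changes before C9-N4. The saddle point carries a single imaginary frequency of 414i cm-1, and C8-C9 makes up 94% of the stretching of the three forming and breaking bonds in the imaginary mode. Overall, the path has a single stage.

Charge moves between the molecules as well: partner B has given up 0.18 e of charge at the transition state, and partner A has taken up 0.18 e of charge at the transition state. Along the path the calculation has N4 with a charge of -0.22 e at the reactant end of the path, then N4 with a charge of -0.07 e at the transition state. The same comparison gives C7 with a charge of -0.05 e at the reactant end of the path, then C7 with a charge of 0.09 e at the transition state.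

That leaves the energy. In what comes now, energies are given in electronic energy at M06-2X/def2-TZVP//B3LYP-D3(BJ)/def2-SVP in the gas phase, unless something else is named, and a barrier is counted from the separated molecules. On the orbitals, the gap from the HOMO of partner A to the LUMO of partner B at B3LYP-D3(BJ)/def2-SVP, 7.8 eV, is larger than the gap from the HOMO of partner B to the LUMO of partner A at B3LYP-D3(BJ)/def2-SVP, 4.1 eV. On the cost of reshaping the two molecules, the electronic distortion energy of partner B at B3LYP-D3(BJ)/def2-SVP in the gas phase, 34.9 kcal/mol, is larger than that of partner A, 22.4 kcal/mol. The 22.4 kcal/mol of electronic energy to distort partner A, the 34.9 kcal/mol of electronic energy to distort partner B and the electronic interaction energy of -13.7 kcal/mol between them add up to the barrier of 43.6 kcal/mol in electronic energy above the separated molecules at B3LYP-D3(BJ)/def2-SVP in the gas phase. The figure for the climb itself is a barrier of 46.6 kcal/mol in electronic energy above the separated molecules at M06-2X/def2-TZVP//B3LYP-D3(BJ)/def2-SVP in the gas phase. The blind forecast of 47.0 kcal/mol for the barrier in electronic energy above the separated molecules at M06-2X/def2-TZVP//B3LYP-D3(BJ)/def2-SVP in the gas phase lies 0.4 kcal/mol over the calculated value and counts as a hit.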